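Start from the structures alone: `CCC(=O)[C:5]([N:9](C)[CH2:2][CH:6]=[CH2:7])=[CH2:3]>>CCC(=O)/[C:5](=[N:9]/C)[CH2:3][CH2:7][CH:6]=[CH2:2]`. The forecaster thought at once of a ring of six atoms through which the electrons would move in concert. As drawn, from left to right, this step is a Claisen-type [3,3]-sigmatropic rearrangement of an allyl vinyl or allyl aryl ether, sulfide or amine.

What can be read off the drawing? N9 carries a methyl group, the allyl chain C2, C6, C7 and the carbon C5, and C5 also carries the propanoyl group and the methylene end C3. C3-C7 forms and N9-C2 breaks. In the drawing C5-N9 and C2-C6 each rise to a double bond, while C3-C5 and C6-C7 each drop to a single bond. Three things have to be known: how high the climb is, how long the two changing bonds are at the saddle point, and where on the path that point stands.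

What would the substituents do to that climb? The forecaster reasoned that the nitrogen lone pair would push density into C3 while the ketone on C5 would pull on the same double bond. That push and pull should stabilise the reactant and should raise the barrier. The forecaster argued that the same polarization should also make C3 a good attacking end and should loosen N9-C2. The forecaster concluded that the polarization would lower the barrier in the end.

And the place of the transition state? The forecaster assumed that the new carbon-nitrogen double bond in conjugation with the ketone would make the step clearly downhill. It reasoned that a downhill step should have an early transition state. It expected N9-C2 to be moderately stretched there and C3-C7 to be still long.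

So how high is the climb? Unless something else is named, an energy here is an enthalpy at PBE0-D3(BJ)/def2-TZVP on geometries from B3LYP-D3(BJ)/def2-SVP in the gas phase, and a barrier is counted from the reactant at its lowest located minimum. The calculation arrives at a barrier in enthalpy above the reactant at its lowest located minimum at PBE0-D3(BJ)/def2-TZVP//B3LYP-D3(BJ)/def2-SVP in the gas phase that comes to 28.3 kcal/mol. The blind forecast of 27.0 kcal/mol for the barrier in enthalpy above the reactant at its lowest located minimum at PBE0-D3(BJ)/def2-TZVP//B3LYP-D3(BJ)/def2-SVP in the gas phase lies 1.3 kcal/mol under the calculated value and counts as a hit. And the energy of the whole step? Computed for it is a reaction energy of -10.7 kcal/mol in enthalpy between the separate, relaxed molecules of the two sides at PBE0-D3(BJ)/def2-TZVP//B3LYP-D3(BJ)/def2-SVP in the gas phase.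

What happens to the breaking bond at the saddle point? The optimised structures have an N9-C2 distance of 1.47 Å at the reactant end of the path and an N9-C2 distance of 1.95 Å at the transition state. The forecast of 1.95 Å for N9-C2 is exactly the calculated value and counts as a hit. The forming bond must face the same question, and it comes out with a C3-C7 distance of 1.55 Å at the product end of the path and a C3-C7 distance of 2.14 Å at the transition state. The forecast of 2.25 Å for C3-C7 is 0.11 Å longer than the calculated value and counts as a hit. In that structure the reacting atoms form a ring of six atoms in a chair shape, lying roughly as in the chair form of cyclohexane.

The charges are IAO charges and the bond orders are of Wiberg's kind, in the IAO basis, at B3LYP-D3(BJ)/def2-SVP. Where, then, does the saddle point stand between the two ends? The two bonds that form and break show a C3-C7 bond order of 0.43 at the transition state and an N9-C2 bond order of 0.51. Of the other ring bonds, one pair shows a C5-N9 bond order of 1.36 and a C2-C6 bond order of 1.38. The other pair shows a C3-C5 bond order of 1.41 and a C6-C7 bond order of 1.47. C3-C7 has made 44% of its change in bond order, and N9-C2 has made 48% of its change in bond order. At the transition state, N9-C2 and C3-C7 are about equally far along. On average the two forming and breaking bonds stand at 46% of their change in bond order at the transition state. The blind forecast that the transition state would be early does not hold: the transition state is central.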